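Look first at what is drawn on the board. You have two azides, `C[Si](C)(C)[N:4]=[N+:7]=[N-:2]` and `[N-:2]=[N+:7]=[N:4]c1ccc(C(F)(F)F)cc1`, and one alkene, `[CH2:9]=[CH:5]C1CC1`, which carries a cyclopropyl group on C5 and ends in the methylene carbon C9. What differs between the two reactions? The group on N4: trimethylsilyl in one member, 4-(trifluoromethyl)phenyl in the other. That group sits directly on a reacting atom. Two bonds form, N4-C9 and N2-C5, and a five-membered ring closes. In the same step, C9-C5 drops to a single bond and N4-N7 drops to a single bond.

What would you expect from the structures alone? The forecaster reasoned that with this alkene the azide would act as the electrophilic partner. It expected the 4-(trifluoromethyl)phenyl group to lower the azide's empty orbital and make the azide terminus more electrophilic. The forecaster argued that the trimethylsilyl group would raise both frontier orbitals of the azide, and it expected that group to offer no pi system for developing charge. The forecaster concluded that the 4-(trifluoromethyl)phenyl member would have the lower barrier, and it guessed a figure for the gap between the two.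

For the calculation, the level is ωB97M-V/def2-TZVP//B3LYP-D3(BJ)/def2-SVP in the gas phase and the energies are given in electronic energy, unless something else is named; a barrier is counted from the separated molecules. The blind forecast that the 4-(trifluoromethyl)phenyl member would have the lower barrier holds: the barrier in electronic energy above the separated molecules at ωB97M-V/def2-TZVP//B3LYP-D3(BJ)/def2-SVP in the gas phase for the trimethylsilyl member, 24.2 kcal/mol, is higher than that for the 4-(trifluoromethyl)phenyl member, 20.3 kcal/mol. On the size of the difference, the blind forecast of 2.5 kcal/mol for the gap by which the 4-(trifluoromethyl)phenyl member would lie below the other, both barriers taken in electronic energy above the separated molecules at ωB97M-V/def2-TZVP//B3LYP-D3(BJ)/def2-SVP in the gas phase, came out 1.4 kcal/mol too small, which counts as a hit. Read from one member to the other, the barrier in electronic energy above the separated molecules at ωB97M-V/def2-TZVP//B3LYP-D3(BJ)/def2-SVP in the gas phase of the trimethylsilyl member lies 3.9 kcal/mol above that of the 4-(trifluoromethyl)phenyl member.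

Where does the step end? You land on the ring products `C[Si](C)(C)N1C[C@@H](C2CC2)N=N1` and `FC(F)(F)c1ccc(N2C[C@H](C3CC3)N=N2)cc1`. In the calculation, the reaction energy in electronic energy between the separate, relaxed molecules of the two sides at ωB97M-V/def2-TZVP//B3LYP-D3(BJ)/def2-SVP in the gas phase for the trimethylsilyl member, -23.1 kcal/mol, is higher than that for the 4-(trifluoromethyl)phenyl member, -31.4 kcal/mol.

Now turn to the transition states themselves. By bond order is meant the Wiberg bond order in the IAO basis, by charge the IAO charge, at B3LYP-D3(BJ)/def2-SVP. How far along is each one? The transition state is early in both members. And how evenly do the bonds change, and what happens on the two alkene carbons? The two members are about the same in the mean share of their change in bond order that the two forming bonds have made, the charge on C9, the charge on C5 and the synchronicity, all at the transition state.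

N4 carries the group that was changed, and N4-C9 forms there, so that is the atom to ask about next. What charge does it carry? In the computed structures, the charge on N4 at the transition state of the 4-(trifluoromethyl)phenyl member, -0.17 e, is more positive than that at the transition state of the trimethylsilyl member, -0.44 e. Now go along the azide to the terminal nitrogen, where N2-C5 forms. The charge on N2 at the transition state of the 4-(trifluoromethyl)phenyl member, -0.15 e, is more positive than that at the transition state of the trimethylsilyl member, -0.20 e.

Does the charge on N2 at the transition state go along with the barrier in this pair?

In this pair the lower barrier in electronic energy above the separated molecules at ωB97M-V/def2-TZVP//B3LYP-D3(BJ)/def2-SVP in the gas phase goes with the less negative charge on N2 at the transition state.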